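I start with the drawing and with what hangs on the atoms that take part: `C/[C:2]([N:3]=[N+:4]=[N-:6])=[N:5]\c1ccc(-c2cc(F)cc(F)c2)cc1>>C[c:2]1[n:3][n:4][n:6][n:5]1-c1ccc(-c2cc(F)cc(F)c2)cc1`. C2 carries a methyl group. It also holds the azide chain through N3, and it is double-bonded to N5. N5 carries an aryl group: a benzene ring joined directly to N5, with a second benzene ring at its para position, and that outer ring has a fluorine on each of its two meta positions. Nothing else stands on C2 or N5. Along the azide chain, N3 is bonded to C2 and N4, N4 has a formal plus charge, and N6 is the terminal nitrogen, bonded to N4 alone and carrying a formal minus charge. None of these five atoms has a hydrogen on it, so no hydrogen has to move.

The step drawn here, read from left to right, is an azide-tetrazole ring closure.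

Now trace the atoms in the drawing as a synthetic chemist traces a route. N5 is joined to C2, C2 to N3, N3 to N4, and N4 to N6, so N5 and N6 are the two ends of a chain of five atoms. Joining those two ends gives the product. The one new bond is N5-N6, and no bond breaks: every atom keeps the neighbours it had, and the two chain ends gain each other. One molecule goes in and one comes out, and the two are isomers. The remaining work is a reshuffling of bonds inside the chain. C2-N3 gains double-bond character. N5-C2 drops to a single bond, and so does N3-N4. The formal charges on N4 and N6 are gone in the product, which is drawn with none.

The product has a five-membered ring of four nitrogens and one carbon. In that ring, N3 stands between C2 and N4, and N6 stands between N4 and N5. The substituents stay where they were: the methyl group remains on C2 and the aryl group remains on N5, which puts them on neighbouring ring atoms. The fluorinated outer ring is untouched from one end of the step to the other.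

Counted from the minimum at the reactant end of the path, the energies are electronic, at B3LYP-D3(BJ)/def2-SVP in the gas phase; how far a bond has come is measured by the share made of its change in Wiberg bond order from end to end of the path. 14.3 kcal/mol up to the saddle point, -11.2 kcal/mol from end to end of the path. The saddle point has N5-N6 at 2.16 Å (bond order 0.33). The forming bond has come 25% of its way at the saddle point; the 382 steps of its class computed alike show a median of 36%, eight of ten between 23% and 39%: this step lies inside that span. These steps split at their median reaction energy, +0.9 kcal/mol: the half with the lower reaction energies has its saddle points at a median of 25%, the other half at 38%: in this class the bonds have come less far at the saddle points of the steps with the lower reaction energies; this step is of the half with the lower reaction energies. Three classes computed alike, in the order of their median reaction energies, each with that median and with the median of how far the bonds have come at its saddle points: a 1,3-dipolar cycloaddition of a nitrile imine to an alkene, 273 steps: -56.0 kcal/mol, 23%; a propargyl Claisen-type [3,3]-sigmatropic rearrangement to an allene, 120 steps: -24.9 kcal/mol, 38%; this step's class, 382 steps: +0.9 kcal/mol, 36%. A next step of this step's class has 13 points to allow for around the class's median: eight of ten or more of its steps keep within that; less far the lower that next step's reaction energy. At the more reliable ωB97M-V/def2-TZVP the median reaction energy for this step's class would be about -5 kcal/mol in place of +0.9 kcal/mol, so over half of the steps counted for it are downhill, not uphill.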